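The forecaster could see the two structures, the bonds that change, the level and the medium, and it could see no number of the calculation. The reaction as drawn is `CC(=O)O/[CH:1]=[CH:3]\[CH:7]=[CH2:4].FC(F)C[CH:9]=[O:6]>>CC(=O)O[C@H:1]1[CH:3]=[CH:7][CH2:4][O:6][C@H:9]1CC(F)F`. The step drawn here, read from left to right, is a hetero-Diels-Alder reaction of a diene with a heterodienophile. Partner A is `[CH2:4]=[CH:7]/[CH:3]=[CH:1]\OC(C)=O`, which bears C1, C3, C4 and C7, and partner B is `[O:6]=[CH:9]CC(F)F`, which bears O6 and C9.

What does the drawing settle by itself? C1 carries the ester group through an oxygen, and C9 is the aldehyde carbon, with a two-carbon chain on it that ends in two fluorine atoms. Two bonds form, C1-C9 and C4-O6, and the product holds a six-membered ring with one oxygen in it. C3-C7 rises to a double bond, while C1-C3, C7-C4 and C9-O6 drop to single bonds.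

What should the two ends of each partner do? The forecaster mistakenly reasoned that the ester oxygen would make C1 the most electron-rich carbon of partner A, when in fact that oxygen enriches C3 and the far end, C4. It reasoned that C9 would be the electrophilic end of partner B and that the difluoromethyl group one carbon away would sharpen this. The forecaster expected C1-C9 to be fairly developed at the transition state. The forecaster thought C4-O6 would still be long there because the oxygen lone pairs would not yet be strongly engaged. It expected the carbon-oxygen separation to be clearly longer than the carbon-carbon one. The forecaster concluded that the overall position of the transition state would be central.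

And the height of the climb? The forecaster judged an uncatalysed thermal step with an aldehyde to be moderately demanding. It expected the ester group and the difluoroalkyl chain to lower the barrier relative to an unactivated pair. The forecaster then guessed a single figure for the barrier.

Now the calculation. The path has a single stage, with a single imaginary frequency of 580i cm-1 at its saddle point. In the optimised structure the reacting atoms form a ring of six atoms, and the arrangement is exo.

The carbon-carbon bond comes up for inspection now. The optimised structure has a C1-C9 distance of 2.11 Å at the transition state. The forecast of 2.05 Å for C1-C9 was 0.06 Å too short, which counts as a hit.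

The carbon-oxygen bond is the next question. Here the structure shows a C4-O6 distance of 1.98 Å. The forecast of 2.45 Å for C4-O6 was 0.47 Å too long. The path ends with a C1-C9 distance of 1.54 Å at the product end of the path and a C4-O6 distance of 1.41 Å.

Lengths give way to bond orders. Bond orders are Wiberg bond orders in the IAO basis and charges are IAO charges, at B3LYP-D3(BJ)/def2-SVP. The two forming bonds show a C1-C9 bond order of 0.45 at the transition state and a C4-O6 bond order of 0.40. Within the old framework of partner A the structure has a C3-C7 bond order of 1.47, a C1-C3 bond order of 1.34 and a C7-C4 bond order of 1.41. The aldehyde group of partner B shows a C9-O6 bond order of 1.42. C1-C9 has made 46% of its change in bond order, and C4-O6 has made 41% of its change in bond order. On average the two forming bonds stand at 43% of their change in bond order, and the structure has a synchronicity of 0.94 at the transition state. The blind forecast that the transition state would be central holds: the saddle point is central.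

Charge also moves between the partners. Partner A has given up 0.21 e of charge at the transition state, and partner B has taken up 0.21 e of charge at the transition state.

Energies come next, and unless something else is named, an energy here is an electronic energy with zero-point energy at ωB97M-V/def2-TZVP on geometries from B3LYP-D3(BJ)/def2-SVP in the gas phase and a barrier is counted from the separated molecules. The step as a whole comes out with a -24.1 kcal/mol reaction energy at ωB97M-V/def2-TZVP//B3LYP-D3(BJ)/def2-SVP in the gas phase, in electronic energy with zero-point energy, between the separate, relaxed molecules of the two sides.

What does it cost to bring the partners into shape? The electronic distortion energy of partner A at B3LYP-D3(BJ)/def2-SVP in the gas phase, 32.9 kcal/mol, is larger than that of partner B, 16.5 kcal/mol. The 32.9 kcal/mol of electronic energy to distort partner A, the 16.5 kcal/mol of electronic energy to distort partner B and the electronic interaction energy of -25.4 kcal/mol between them add up to the barrier of 24.0 kcal/mol in electronic energy above the separated molecules at B3LYP-D3(BJ)/def2-SVP in the gas phase.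

The medium can be varied on that same barrier. For toluene, going from the gas phase to the SMD (solvation model based on density) continuum model of toluene at B3LYP-D3(BJ)/def2-SVP, in electronic energy, raises the barrier, counted from the separated molecules, by 1.8 kcal/mol. For acetonitrile, going from the gas phase to the SMD (solvation model based on density) continuum model of acetonitrile at B3LYP-D3(BJ)/def2-SVP, in electronic energy, raises the barrier, counted from the separated molecules, by 3.2 kcal/mol.

The height of the climb remains to be settled. Level after level on the same structures (the saddle point and the minima on both sides, from B3LYP-D3(BJ)/def2-SVP), the barrier in electronic energy with zero-point energy above the separated molecules in the gas phase reads 26.6 kcal/mol at B3LYP-D3(BJ)/def2-SVP, 25.5 kcal/mol at B3LYP-D3(BJ)/6-31G(d), 33.1 kcal/mol at B3LYP-D3(BJ)/def2-TZVP, 32.0 kcal/mol at M06-2X/6-311+G(d,p) and 34.3 kcal/mol at ωB97M-V/def2-TZVP. The blind forecast of 23.0 kcal/mol for the barrier in electronic energy with zero-point energy above the separated molecules at ωB97M-V/def2-TZVP//B3LYP-D3(BJ)/def2-SVP in the gas phase was 11.3 kcal/mol too low.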